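Student: What does this step ask of the molecule, and how high does the barrier come out?

The forecaster thought at once of one compact reorganisation inside a single molecule. Let me put the structures down so that you can follow its reasoning. The reactant is `C[N:9](C[C:6](O)=[O:2])[CH2:7]C` and the product is `C[N:9]1C[C@@:6]1(O)[O:2][CH2:7]C`. In the reactant, N9 carries a methyl group, the ethyl group through C7, and a methylene group that is bonded to the carboxyl carbon C6. In the product, N9, that methylene carbon and C6 make a ring of three atoms, and the ethyl group sits on O2. Setting the two drawings side by side, N9-C6 forms, C7-O2 forms, and C7-N9 breaks. The carbon-oxygen double bond C6-O2 drops to a single bond. The reacting atoms N9, C6, O2 and C7 form a ring of four atoms at the transition state.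

The forecaster reasoned that the product should lie above the reactant in energy, since it gives up the carbonyl double bond and gains a three-membered ring. It reasoned that the groups on the reacting atoms would give little help. The forecaster pictured the primary carbon C7 held between N9 and O2 much as in a front-side displacement, with poor overlap. From an unfavourable reaction energy and several partly changed bonds in one tight ring, the forecaster expected a very large barrier. It reasoned further that such a transition state should be late. The forecaster therefore expected C7-N9 to be considerably stretched there, and it expected N9-C6 to be fairly short already.

Now to what the calculation gives, beginning with the geometry. The saddle point shows N9-C6 at 1.50 Å and C7-O2 at 2.20 Å and C7-N9 at 2.24 Å at the transition state. To say how much of each bond is present we need a definition: bond orders are Wiberg bond orders in the IAO basis and charges are IAO charges, at B3LYP-D3(BJ)/def2-SVP on the data set's geometries. The calculation gives a bond order of 0.80 for N9-C6 at the transition state, along with a bond order of 0.36 for C7-O2 and a bond order of 0.37 for C7-N9. For the former carbonyl bond it gives a bond order of 1.21 for C6-O2. On how far each has come: N9-C6 has made 85% of its change in bond order, and C7-N9 has made 63% of its change in bond order. For the bond to oxygen, C7-O2 has made 38% of its change in bond order. Averaged, the three forming and breaking bonds have made 62% of their change in bond order on average.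

Next come the energies, and a convention is needed for them: unless something else is named, an energy here is an electronic energy at B3LYP-D3/TZVP in the gas phase, and a barrier is counted from the reactant as the data set optimised it on its own. The energies are the RGD1 data set's own, at B3LYP-D3/TZVP; the set assigned the saddle point to this reaction with a trained classifier and reports no path followed from it at a DFT level; bond orders and charges are ours, at B3LYP-D3(BJ)/def2-SVP on the data set's geometries. For the forward direction the calculation gives a barrier of 99.7 kcal/mol in electronic energy at B3LYP-D3/TZVP in the gas phase (above the reactant as the data set optimised it on its own). Between the two sides it gives a reaction energy of 42.9 kcal/mol in electronic energy at B3LYP-D3/TZVP in the gas phase (between the molecules of the two sides, each as the data set optimised it on its own). For the way back it gives a 56.8 kcal/mol reverse barrier in electronic energy at B3LYP-D3/TZVP in the gas phase (above the product as the data set optimised it on its own).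

That leaves the guesses, one at a time. On the height: the blind forecast of 68.0 kcal/mol for the barrier in electronic energy at B3LYP-D3/TZVP in the gas phase (above the reactant as the data set optimised it on its own) came out 31.7 kcal/mol too low. On the ring-closing bond: the blind forecast of 1.85 Å for N9-C6 at the transition state came out 0.35 Å too long. On the bond that the ethyl group gives up: the forecast of 2.15 Å for C7-N9 came out 0.09 Å too short, which counts as a hit. On the position of the saddle point: the blind forecast that the transition state would be late holds: the transition state is late.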